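`COC(=O)[N:3]=[N+:5]=[N-:7].CC(=O)OCC[C:2]#[CH:1]`

In both reactions the same azide, `COC(=O)[N:3]=[N+:5]=[N-:7]`, meets a terminal alkyne, and the same two bonds form: N3-C1 and N7-C2. The acetoxymethyl member, as drawn, is `COC(=O)[N:3]=[N+:5]=[N-:7].CC(=O)OCC[C:2]#[CH:1]>>COC(=O)[n:3]1[n:5][n:7][c:2](CCOC(C)=O)[cH:1]1`. Here N3 is the azide nitrogen bearing the ester group, N7 is the terminal azide nitrogen, C1 is the alkyne carbon bearing hydrogen, and C2 is the alkyne carbon bearing the chain. The product of each reaction holds a five-membered ring of three nitrogens and two carbons.

Only the chain differs. The alkyne `[CH:1]#[C:2]CCOC(C)=O` carries two methylene groups and then the acetate oxygen, whereas the alkyne `[CH:1]#[C:2]COC(F)(F)F` carries one methylene group and then an oxygen bonded to the trifluoromethyl group. In both alkynes a methylene carbon stands directly on C2, the atom that takes up the new bond to N7. The change begins beyond that methylene carbon, off the reacting atoms and off their direct neighbours.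

What does a change at this remove do to the barrier? Does N7-C2, on the substituted carbon, differ between the two transition states, and does N3-C1, at the unsubstituted end?

Energies are given in electronic energy at ωB97M-V/def2-TZVP//B3LYP-D3(BJ)/def2-SVP in the gas phase and a barrier is counted from the separated molecules, unless something else is named. Across the pair, from the acetoxymethyl member to the trifluoromethoxy member the barrier in electronic energy above the separated molecules at ωB97M-V/def2-TZVP//B3LYP-D3(BJ)/def2-SVP in the gas phase goes down by 2.2 kcal/mol, from 21.2 kcal/mol to 19.0 kcal/mol.

The chain hangs on C2. The bond to inspect now is N7-C2. The optimised structures show an N7-C2 distance of 2.18 Å at the transition state of the acetoxymethyl member and an N7-C2 distance of 2.21 Å at the transition state of the trifluoromethoxy member. At the opposite end of the alkyne, where hydrogen sits on C1, N3-C1 at the transition state of the trifluoromethoxy member, 2.17 Å, is shorter than that bond at the transition state of the acetoxymethyl member, 2.21 Å. Within one member the two new bonds can also be set side by side: N7-C2 at the transition state of the trifluoromethoxy member, 2.21 Å, is longer than N3-C1, 2.17 Å.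

How far has each bond come? The bond orders are of Wiberg's kind, in the IAO basis, at B3LYP-D3(BJ)/def2-SVP. In the calculation, N7-C2 and N3-C1 are about equally far along at the transition state of the acetoxymethyl member, and N3-C1 and N7-C2 are about equally far along at the transition state of the trifluoromethoxy member. Set against each other, the two members are about the same in the share of its change in bond order that N3-C1 has made and the share of its change in bond order that N7-C2 has made, all at the transition state. As for the position along the path, the transition state is early in both members.

Where does the step end, with the ring closed in each member? There, the reaction energy in electronic energy between the separate, relaxed molecules of the two sides at ωB97M-V/def2-TZVP//B3LYP-D3(BJ)/def2-SVP in the gas phase for the acetoxymethyl member, -68.3 kcal/mol, and that for the trifluoromethoxy member, -69.1 kcal/mol, are about the same. Beside these energies stands a second pair of barriers: the barrier in electronic energy above the separated molecules at B3LYP-D3(BJ)/def2-SVP in the gas phase for the trifluoromethoxy member, 12.2 kcal/mol, is lower than that for the acetoxymethyl member, 14.5 kcal/mol.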